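The question is which bonds are made and broken in `[CH:9]#[CH:4].Clc1ccccc1[S:2][OH:1]>>Clc1ccccc1[S@@:2]([CH:4]=[CH2:9])=[O:1]`, and what stands at the reacting atoms. As drawn, from left to right, this step is a syn addition of a sulfenic acid to an alkyne over five centres, giving the vinyl sulfoxide. Two bonds form, C9-H1 and C4-S2, and one breaks, O1-H1. One reactant, `[CH:9]#[CH:4]`, is ethyne: C9 and C4 are joined by a triple bond, and each carries one hydrogen of its own. The other, `[OH:1][S:2]c1ccccc1Cl`, is a sulfenic acid: S2 is divalent, bonded to O1 and to a benzene ring, and O1 carries H1. That ring has a chlorine on the carbon next to the one bonded to S2. H1 passes from O1 to C9, and C4 takes S2 as a new partner. In the product, C4 carries S2, its own hydrogen and a double bond to C9, while C9 is a methylene end holding the former H1 and its original hydrogen. O1 is bonded to S2 alone, by a bond drawn double, and S2, now bonded to O1, C4 and the ring, is drawn as a stereocentre. The geometries are those optimised in the gas phase, and a solvent model enters by single-point energies on them; the barriers told here are electronic energies, all at B3LYP-D3(BJ)/def2-SVP; the zero of every barrier is the separated molecules. From the gas phase to a conductor-like polarizable continuum model of acetonitrile this step's barrier goes from 7.3 kcal/mol to 11.4 kcal/mol: a change of +4.1 kcal/mol. Looking at all 338 counted steps of this class, the median shift of the barrier is +3.0 kcal/mol; eight of ten lie between +2.3 kcal/mol and +3.7 kcal/mol; this step, itself counted, lies above that span. If a further step of this class is in question, the barrier in the conductor-like model of acetonitrile is estimated as the one in the gas phase plus 3.0 kcal/mol; the margin that goes with the estimate is 0.7 kcal/mol (so far does the span reach from its median); such a margin leaves the continuum model's own error aside. On the present step 7.3 kcal/mol plus 3.0 kcal/mol comes out at 10.3 kcal/mol; the barrier computed in the conductor-like model of acetonitrile is 11.4 kcal/mol; the gap, 1.1 kcal/mol, lies outside the margin; without the 3.0 kcal/mol of the rule the gap is 4.1 kcal/mol.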